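Let us put the bonds on the board, in `COC(=O)[N:2]=[N+:6]=[N-:5].NC(=O)[CH:9]=[CH2:8]>>COC(=O)[N:2]1[N:6]=[N:5][C@@H:9](C(N)=O)[CH2:8]1`. N2-C8 is a new bond, and N5-C9 is a new bond. N2-N6 drops to a single bond, and C8-C9 drops to a single bond. The new ring holds five atoms: N2, N6, N5, C9 and C8. N2 carries the ester group, and C9 carries the amide group. The step drawn here, read from left to right, is a 1,3-dipolar cycloaddition of an azide to an alkene.

One saddle point lies between the two sides of this drawing, and several numbers can be quoted for it. How high is the barrier? In which kind of energy do we quote it? From which zero do we count it? We need one convention on the board to begin with: what follows is electronic energy at ωB97M-V/def2-TZVP on geometries from B3LYP-D3(BJ)/def2-SVP in the gas phase wherever nothing else is named, with each barrier counted from the separated molecules. For this saddle point we write down a barrier in electronic energy above the separated molecules at ωB97M-V/def2-TZVP//B3LYP-D3(BJ)/def2-SVP in the gas phase that comes to 17.5 kcal/mol.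

Let us walk through the kinds of energy, starting from that bare electronic number. With zero-point energy included, we have a barrier in electronic energy with zero-point energy above the separated molecules at ωB97M-V/def2-TZVP//B3LYP-D3(BJ)/def2-SVP in the gas phase that comes to 18.7 kcal/mol. Enthalpy brings us to a barrier in enthalpy above the separated molecules at ωB97M-V/def2-TZVP//B3LYP-D3(BJ)/def2-SVP in the gas phase that comes to 18.2 kcal/mol. Harmonic free energy gives a barrier in free energy (harmonic, 1 atm) above the separated molecules at ωB97M-V/def2-TZVP//B3LYP-D3(BJ)/def2-SVP in the gas phase that comes to 30.8 kcal/mol. Now the soft vibrations need a word. The treatment of low modes after Grimme gives each vibration an entropy between that of a harmonic oscillator and that of a free rotor, the softer the vibration the closer to the rotor, while zero-point energy and enthalpy stay harmonic. With that treatment we write a barrier in free energy (low modes after Grimme, 1 atm) above the separated molecules at ωB97M-V/def2-TZVP//B3LYP-D3(BJ)/def2-SVP in the gas phase that comes to 31.9 kcal/mol. Next we turn to the standard state. Back with the harmonic treatment, we have a barrier in free energy (harmonic, 1 M) above the separated molecules at ωB97M-V/def2-TZVP//B3LYP-D3(BJ)/def2-SVP in the gas phase that comes to 28.9 kcal/mol. With the low modes after Grimme, the entry becomes a barrier in free energy (low modes after Grimme, 1 M) above the separated molecules at ωB97M-V/def2-TZVP//B3LYP-D3(BJ)/def2-SVP in the gas phase that comes to 30.0 kcal/mol.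

Now the zero. Up to here, every barrier on the board starts from the separated molecules. The two partners also form a complex, and that complex is a zero of its own. From it, the bare electronic count is a barrier in electronic energy above the complex of the two partners at ωB97M-V/def2-TZVP//B3LYP-D3(BJ)/def2-SVP in the gas phase that comes to 24.3 kcal/mol. Harmonic free energy from that complex gives a barrier in free energy (harmonic, 1 M) above the complex of the two partners at ωB97M-V/def2-TZVP//B3LYP-D3(BJ)/def2-SVP in the gas phase that comes to 26.0 kcal/mol. How far apart do the two zeros lie? Counted from the complex of the two partners the barrier in electronic energy at B3LYP-D3(BJ)/def2-SVP in the gas phase is 9.5 kcal/mol higher than counted from the separated molecules. One caution: in a basis of this size each partner borrows the other's basis functions once the two are close, which lowers the complex and the transition state by a few kcal/mol against the separated molecules (basis-set superposition).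

Where does the step lead? The step has a reaction energy of -21.5 kcal/mol in electronic energy between the minima at the two ends of the path at B3LYP-D3(BJ)/def2-SVP in the gas phase. It also has a reaction energy of -24.7 kcal/mol in electronic energy between the minima at the two ends of the path at ωB97M-V/def2-TZVP//B3LYP-D3(BJ)/def2-SVP in the gas phase.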